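Two bonds have to be made and one has to be broken in `C[O:4][C:2]Cl.C[SiH:8](C)c1ccccc1Cl>>C[O:4][C@H:2](Cl)[Si:8](C)(C)c1ccccc1Cl`: C2-Si8 and C2-H8 form, and Si8-H8 breaks. The step drawn here, read from left to right, is an insertion of a singlet carbene into the Si-H bond of a hydrosilane. On the left, C2 of `C[O:4][C:2]Cl` carries two substituents, the oxygen O4 of the methoxy group and a chlorine atom. The hydrosilane `C[SiH:8](C)c1ccccc1Cl` has at Si8 two methyl groups, a benzene ring with a chlorine atom on the carbon next to the point of attachment, and the hydrogen H8. On the right, in `C[O:4][C@H:2](Cl)[Si:8](C)(C)c1ccccc1Cl`, C2 has four substituents: O4, the chlorine atom, Si8 and the former H8. Si8 still has four neighbours, with C2 in the place of H8, and its two methyl groups and its ring stay on it. The methoxy group and the chlorine atom stay on C2 as well, and the four different groups there make C2 a stereocentre in the drawing. The three bonds named at the outset join just three atoms, C2, Si8 and H8, each of which stands in two of them. The ring takes no part in this: none of its bonds is among those drawn as changing.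

Following these atoms along the path takes two conventions. Unless something else is named, barriers are counted from the complex of the two partners and given in electronic energy, in the gas phase, at B3LYP-D3(BJ)/def2-SVP. Bond orders are Wiberg bond orders in the IAO basis.

The atoms to watch along the path are C2, Si8 and H8: once 26% of the stretch of the path in which the bonds change lies behind, the electronic energy at B3LYP-D3(BJ)/def2-SVP in the gas phase has come to 6.7 kcal/mol above the complex of the two partners; C2-Si8 measures 2.65 Å (bond order 0.13), C2-H8 measures 2.09 Å (0.09), Si8-H8 measures 1.49 Å (0.82). Where on this path does the transition state lie? The transition state lies at 66% of the stretch of the path in which the bonds change. How high does the energy stand there? The calculation gives a 10.2 kcal/mol barrier at B3LYP-D3(BJ)/def2-SVP in the gas phase, in electronic energy, above the complex of the two partners. Beside it stands a 10.4 kcal/mol barrier at ωB97M-V/def2-TZVP//B3LYP-D3(BJ)/def2-SVP in the gas phase, in electronic energy, above the complex of the two partners. How far have the bond changes come at that point? Judged by how far the bond changes have come at the transition state, 38% on average (under 40% early, over 60% late), the transition state is early; the per cent of the stretch says where it lies on the way, which is another measure. The path runs in one stage.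

Then the bond to look at is Si8-H8: once 99% of the stretch of the path in which the bonds change lies behind, the electronic energy at B3LYP-D3(BJ)/def2-SVP in the gas phase has come to 16.6 kcal/mol below the complex of the two partners; C2-Si8 measures 1.97 Å (bond order 0.76), C2-H8 measures 1.14 Å (0.88), Si8-H8 measures 2.07 Å (0.05). From the point at 99% of that stretch the energy has 43.8 kcal/mol yet to fall to the minimum at the product end of the path. The step comes out with a -60.4 kcal/mol reaction energy at B3LYP-D3(BJ)/def2-SVP in the gas phase, in electronic energy, between the minima at the two ends of the path.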